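`C[C:9](=[CH2:4])[CH:2]=[O:5].C1C[CH:6]=[CH:8]O1`

Start with the ring of reacting atoms at the saddle point: six atoms, C4, C9, C2, O5, C6 and C8, in the reaction `C[C:9](=[CH2:4])[CH:2]=[O:5].C1C[CH:6]=[CH:8]O1>>C[C:9]1=[CH:2][O:5][C@@H:6]2CCO[C@@H:8]2[CH2:4]1`. As drawn, from left to right, this step is a hetero-Diels-Alder reaction of a heterodiene with an alkene. What do you have on the left? The heterodiene is `[CH2:4]=[C:9](C)[CH:2]=[O:5]`: C4 is a methylene end, double-bonded to C9; C9 carries a methyl group and is joined to C2, an aldehyde carbon with one hydrogen, double-bonded to O5. The alkene is `[CH:6]1=[CH:8]OCC1`, a five-membered ring with one oxygen. Its double bond is C8-C6: C8 is bonded to the ring oxygen, C6 to a ring methylene group, and each carries one hydrogen. Which bonds change? You can read that off the drawing. Two bonds form: C4-C8 and O5-C6. C4-C9, C2-O5 and C8-C6 each drop to a single bond, and C9-C2 rises to a double bond. The saddle point is endo: the rest of the ring that holds C8 and C6 points towards the inner carbons C9 and C2. What is new in `C[C:9]1=[CH:2][O:5][C@@H:6]2CCO[C@@H:8]2[CH2:4]1`? A six-membered ring holding O5, fused to the five-membered ring at C6 and C8; C6 now bears O5, C8 bears C4, and C2 stands in the new double bond to C9. Both barriers count from the separated molecules, at B3LYP-D3(BJ)/def2-SVP, with geometries and harmonic frequencies of that level, as ideal gases at 298.15 K and 1 atm each; in this class two molecules meet at the saddle point. To reach a free energy of activation the electronic barrier is corrected for zero-point energy, for thermal enthalpy and, through minus the temperature times its change, for entropy. This step's barrier is 21.2 kcal/mol in electronic energy and 36.0 kcal/mol in free energy: a correction of +14.8 kcal/mol. +14.3 kcal/mol is the entropy term by itself: where two molecules moved and turned freely, one unit does so at the saddle point, and the rest has become vibration. +14.6 kcal/mol is the median correction over 153 of the class's steps, and +13.8 kcal/mol to +15.5 kcal/mol holds four in five of them; the step told here lies inside that range. On a further step of the class add 14.6 kcal/mol to the electronic barrier and keep a margin of 0.9 kcal/mol: that held in at least four of five counted steps. On this step the rule predicts 35.8 kcal/mol, the calculation finds 36.0 kcal/mol, 0.2 kcal/mol away, inside the margin. With the geometries unchanged, a better level, ωB97M-V/def2-TZVP, gives this step an electronic barrier of 29.1 kcal/mol.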